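How high is the barrier when the aryl ring of this molecule swings past the triazole ring to which it is joined? The answer begins with the drawing: `O=C(Nc1ccc2ccccc2n1)c1n[n:10][n:6](-[c:4]2[c:1]([C:8](=O)[NH2:7])ccc[cH:3]2)[c:2]1[CH3:5]`. The neural network potential OrbMol v2 supplied the energies and geometries. The drawing holds a triazole ring and a benzene ring, and the single bond N6-C4 joins them. The triazole carbon beside C2 carries a carbonyl group, and an amide nitrogen links that carbonyl to a quinoline, attached at the carbon beside the quinoline nitrogen. This arm sits at the far side of the triazole ring, away from N6-C4. What happens here is the passage of two linked aromatic rings through one plane. The bond N6-C4 serves as the axis, and four ring atoms flank it. Around N6-C4, C2 bears a methyl group, N10 is bare, C1 bears an acyl carbon and C3 bears a hydrogen. That acyl carbon is C8, which is bonded to an oxygen and to N7 and forms a primary amide. The methyl group holds H5, and H3 is the atom to watch on the benzene ring. Going through the plane brings C2 past C3 and N10 past C1.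

The drawing leaves several questions open. How far does the twist travel? How near do the atoms come on each edge? Does the axis stretch, and does the angle at N6 give way? Does the amide stay still? How high is the saddle point, and where does the end lie against the start?

Take the shape first. The twist of one ring against the other goes from about 80° at the start to 3° at the transition state and to about 65° at the end. The torsion C2-N6-C4-C1 is 177° at the saddle point. Where C2 passes C3, the nearest approach is H5···H3 at 2.07 Å. On the edge where N10 faces C1, the closest contact at the saddle point is N10···C8 at 2.61 Å. N6-C4 keeps the value 1.43 Å from start to end. At the start the angle N10-N6-C4 is 120°, at the transition state 117°, at the end 120°. C1-C8 turns as well on the way. The potential mimics ωB97M-V/def2-TZVPD.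

Now take the energies. Energies are gas-phase electronic energy, measured from the starting minimum. The path crosses a saddle point 8.6 kcal/mol above the start, and this settles the opening question. One initial conformer stands behind the barrier. Counted from the start, the final form is 1.4 kcal/mol higher, and the same saddle point sets a barrier of 7.2 kcal/mol for the way back. A second flat form, C2 beside C1, was left out.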